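The question is which bonds change in the step `C[Si](C)(C)[C:7]1=[CH:8][CH2:3][CH2:6]1>>C[Si](C)(C)[C:7]([CH:8]=[CH2:3])=[CH2:6]`, and what barrier the calculation gives for it. As drawn, a trimethylsilyl group sits on C7, one of the two carbons of the double bond, and C7 bears no hydrogen. The other carbon of that double bond, C8, bears one hydrogen and no substituent. Beside C8 stands the methylene carbon C3, beside C7 the methylene carbon C6, and these two methylene carbons are bonded to each other. As drawn, from left to right, this step is an electrocyclic ring opening of a cyclobutene. The reactant, `C[Si](C)(C)[C:7]1=[CH:8][CH2:3][CH2:6]1`, is a four-membered carbon ring with C7, C8, C3 and C6 as its members, and the silicon stands outside that ring, bonded to C7 and to three methyl groups. The ring holds one double bond, C8-C7, and three single bonds, C3-C8, C3-C6 and C7-C6. Each of these four ring bonds changes; the bonds to silicon and to the methyl groups stay as they are. One bond breaks: C3-C6, the single bond between the two methylene carbons. With that bond gone the ring is open, and the four carbons form a chain with C6 and C3 at its ends. No new connection between two atoms appears, and the other three bonds change in order. C3-C8 rises to a double bond. C7-C6 rises to a double bond. C8-C7 drops to a single bond. The product, `C[Si](C)(C)[C:7]([CH:8]=[CH2:3])=[CH2:6]`, has two new double bonds at the ends of the chain, with C3 and C6 now methylene ends and the trimethylsilyl group on C7, an inner carbon of the chain. On geometries from B3LYP-D3(BJ)/def2-SVP throughout: electronic energies in the gas phase, with barriers from the reactant at its lowest located minimum. At M06-2X/def2-TZVP this step's barrier is 37.1 kcal/mol, at ωB97M-V/def2-TZVP 37.2 kcal/mol: a move by +0.1 kcal/mol. Of its class 208 steps are computed alike: for them that move has a median of +0.3 kcal/mol, and eight of ten lie between 0.0 kcal/mol and +0.9 kcal/mol: this step lies inside that span. Between M06-2X/def2-TZVP and ωB97M-V/def2-TZVP the class's median move is small, +0.3 kcal/mol: on a next step of this class computed alike it is the allowance that counts: 0.6 kcal/mol around the barrier at M06-2X/def2-TZVP with the median added, as in eight of ten or more of these steps. This step's own sum, 37.4 kcal/mol, misses its barrier at ωB97M-V/def2-TZVP by 0.2 kcal/mol: within the allowance.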